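`CC[CH:9]=[C:2]=O.CC(C(C)C)=[C:7]=[O:3]`

On the end carbon C9 of the ketene `CC[CH:9]=[C:2]=O` sit an ethyl group and one hydrogen. C9 is double-bonded to the central carbon C2, and C2 carries that molecule's oxygen. The partner, `CC(C(C)C)=[C:7]=[O:3]`, has no hydrogen on its end carbon: that carbon holds a methyl group and an isopropyl group. Next to it stands the central carbon C7, and C7 is double-bonded to the oxygen O3. So the ethyl ketene brings C9 and C2 to the reaction, and its partner brings C7 and O3. The carbon with the methyl and isopropyl groups takes no new bond, but it sits right beside C7.

The whole change is drawn as `CC[CH:9]=[C:2]=O.CC(C(C)C)=[C:7]=[O:3]>>CC[C@@H:9]1[C:2](=O)[O:3]/[C:7]1=C(/C)C(C)C`. Two bonds form. C9-C7 forms, tying the end carbon of the ethyl ketene to the central carbon of its partner. C2-O3 forms, tying the central carbon of the ethyl ketene to the partner's oxygen. C9-C2 drops to a single bond, and C7-O3 drops to a single bond.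

The product, `CC[C@@H:9]1[C:2](=O)[O:3]/[C:7]1=C(/C)C(C)C`, holds a four-membered ring. Read round that ring, the atoms are C9, C2, O3 and C7, and C7 is bonded back to C9. C9 keeps its ethyl group and its hydrogen, and it is now a ring carbon with a defined configuration as drawn. C2 keeps the oxygen it came with, now as a carbonyl oxygen outside the ring, so C2 and O3 make up the ester link of a lactone. C7 keeps a double bond to the old end carbon of the partner, and this double bond lies outside the ring. The methyl and isopropyl groups stay on that outer alkene carbon, one atom out from the ring.

For this reaction's class there is a card, counted over 30 reactions that we computed ourselves; as drawn, each is a [2+2] cycloaddition of two ketenes to a 4-alkylidene beta-lactone (the diketene type), and each has a path that joins its two ends; all of them pair ketene or a monosubstituted ketene with a disubstituted ketene, come from parent structures in which the group on the end carbon of one ketene and the second group, beside methyl, on the end carbon of the other are varied, and have 11 to 14 non-hydrogen atoms in all. Energies are electronic energies at ωB97M-V/def2-TZVP//B3LYP-D3(BJ)/def2-SVP in the gas phase; a barrier counts from the separated molecules. The card's median barrier is 16.6 kcal/mol, and eight of ten of its barriers lie between 10.9 kcal/mol and 21.1 kcal/mol. How far such an estimate carries, the members show: left out in turn and given the median of the others, they are missed by 3.7 kcal/mol on the mean; for 33% of them the estimate lies within two kcal/mol. For this reaction the estimate, the median of the other members, is 16.6 kcal/mol. Its calculated barrier is 20.2 kcal/mol. This barrier lies inside the span in which eight of ten of the card's barriers lie. The estimate came out 3.6 kcal/mol too low, a miss about as large as the card's mean error of 3.7 kcal/mol. At the saddle point, for C9-C7 eight of ten of the card's reactions have 1.65 Å to 2.11 Å, the card estimates 1.91 Å, and the calculation gives 1.61 Å; for C2-O3 eight of ten of the card's reactions have 2.09 Å to 2.48 Å, the card estimates 2.35 Å, and the calculation gives 2.45 Å. Judged by how far the bond changes have come, the transition state is central.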